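Notes on a pair, methylthio member: `CO[C:8]1=[CH:7][C@H:6]2[O:11][C:2](=O)[C@@H:3]1[C:1](C)=[C:5]2SC>>CO[c:8]1[cH:7][cH:6][c:5](SC)[c:1](C)[cH:3]1.O=[C:2]=[O:11]`

Methoxy member: `CO[C:8]1=[CH:7][C@@H:6]2[O:11][C:2](=O)[C@H:3]1[C:1](C)=[C:5]2OC>>CO[c:8]1[cH:7][cH:6][c:5](OC)[c:1](C)[cH:3]1.O=[C:2]=[O:11]`

The pair shown is made of two reactions of a single class: each time, from left to right as drawn, a retro-Diels-Alder loss of carbon dioxide from the bicyclic adduct of a 2-pyrone and an alkyne.

Same in both members: one molecule on the left-hand side, two on the right-hand side. The left-hand molecule is a six-membered carbon ring, C1, C3, C8, C7, C6, C5, bridged between C3 and C6 by a lactone link, C2 and O11, with a carbonyl oxygen on C2. Double bonds are drawn at C8-C7 and C1-C5; C8 carries a methoxy group in both members, C1 a methyl group. The right-hand side holds carbon dioxide, made of C2, O11 and the carbonyl oxygen, and a benzene ring on the same six carbons. Two bonds are gone: C3-C2 and C6-O11. No new pair of atoms is bonded on the right-hand side. O11-C2 rises to a double bond, and C3-C8, C3-C1, C7-C6 and C6-C5 gain double-bond character as ring bonds of the benzene ring. The one changed group sits on C5: a methylthio group, bonded through sulfur, in the methylthio member, a methoxy group, bonded through oxygen, in the methoxy member. On the left-hand side C5 is next to C6, an end of the broken C6-O11 bond, and it stands in the drawn double bond C1-C5. On the right-hand side the group is on C5 of the benzene ring, next to C6 and to the methyl-bearing C1, across the ring from C8.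

The reaction energies compared are electronic ones, from the single level B3LYP-D3(BJ)/def2-SVP; a difference of 1.0 kcal/mol or less is too close to call; above that, the lower reaction energy is the more negative or less positive one; right-hand side less left-hand side, taken between the separate, relaxed molecules of the two sides: that is either member's reaction energy; the same structures, those optimised in the gas phase, are used in both media.

For the reaction energy in the gas phase the calculation returns -40.8 kcal/mol for the methylthio member and -45.6 kcal/mol for the methoxy member; the two differ by 4.8 kcal/mol, with the methoxy member the lower.

The methylthio member has a reaction energy of -38.3 kcal/mol in a conductor-like polarizable continuum model of acetonitrile, the methoxy member one of -42.8 kcal/mol: a difference of 4.5 kcal/mol, and the methoxy member lies lower.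

Subtracting the methylthio member's reaction energy from the methoxy member's gives the energy of a formal exchange: the methoxy member's reaction forwards, the methylthio member's backwards.

On going from the gas phase to the conductor-like model of acetonitrile the reaction energy of the methylthio member shifts by +2.5 kcal/mol, the one of the methoxy member by +2.8 kcal/mol; with its sign, the difference is -4.8 kcal/mol before and -4.5 kcal/mol after the change, 0.3 kcal/mol apart.

For this class the count runs over 329 pairs, which draw on 247 reactions: this change of medium shifts a reaction energy by 3.1 kcal/mol and the difference within a pair by 0.3 kcal/mol, median sizes; in eight pairs out of ten the difference changes by at most 0.5 kcal/mol; a lower member is named in the gas phase in 250 pairs; in the conductor-like model of acetonitrile that member stays lower in 237, gives way in none, and the call is too close in 13; this pair is one of the pairs counted for the class.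

If a pair is a new one of this class, no correction is applied: the difference in the gas phase is taken over in the conductor-like model of acetonitrile, and eight times out of ten that misses by 0.5 kcal/mol or less; the lower member stays the lower in 237 of 250 pairs that can be ranked; a difference changes by 0.3 kcal/mol in the median, a reaction energy on its own shifts by 3.1 kcal/mol: at least twice as much; the 0.5 kcal/mol reflects how the differences scatter, not how accurate the continuum model is.

This pair: a change of 0.3 kcal/mol in the difference, within the 0.5 kcal/mol that covers eight pairs in ten; the methoxy member stays the lower member, in the gas phase and in the conductor-like model of acetonitrile.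

How often such an estimate holds was counted on some computed cases of the class; for further cases it may hold less often.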